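Let us put `C/[C:7]([C:2](=[O:1])[C:6](N)=O)=[CH:3]\O` on the board and read off what sits where. C7 carries a methyl group and is doubly bonded to C3, which bears a hydroxyl group and one hydrogen. C7 is also singly bonded to the ketone carbon C2, with O1 as its oxygen. On the other side of C2 sits C6, the carbon of a primary amide group. The chain of reacting carbons therefore runs C3, C7, C2, C6.

Now the product, `C[C:7](=[C:2]=[O:1])[CH:3](O)[C:6](N)=O`. The amide carbon has left C2 and sits on C3. In bond terms, C2-C6 breaks and C6-C3 forms, so the whole amide group shifts from one end of the three-carbon unit to the other. C7-C3 drops to a single bond, and C2-C7 rises to a double bond. C2 is left with two double bonds, one to C7 and one to O1, and C3 becomes a saturated carbon carrying hydroxyl, hydrogen and the amide group.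

At the saddle point, four of the five labelled atoms form a ring: C6, C3, C7 and C2. O1 hangs outside that ring, and so does C2-O1.

What do we want to know? How high is the climb for moving an amide carbon across this unit? And how far does that number differ when the same stationary points are evaluated with other methods? Before any energy goes on the board, we fix our convention: what follows is electronic energy at B3LYP-D3(BJ)/def2-SVP in the gas phase wherever nothing else is named, with each barrier counted from the minimum at the reactant end of the path.

For the height of the saddle point, with the saddle point and the minima on both sides kept as optimised at B3LYP-D3(BJ)/def2-SVP, the barrier in electronic energy above the minimum at the reactant end of the path in the gas phase comes to 72.4 kcal/mol at B3LYP-D3(BJ)/def2-SVP, 72.8 kcal/mol at B3LYP/def2-SVP, 74.3 kcal/mol at M06-2X/def2-TZVP and 73.3 kcal/mol at ωB97M-V/def2-TZVP.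

Next we ask where the product lies. At the geometry's own level we have a reaction energy in electronic energy between the minima at the two ends of the path at B3LYP-D3(BJ)/def2-SVP in the gas phase that comes to 16.9 kcal/mol. Leaving the dispersion term out, we get a reaction energy in electronic energy between the minima at the two ends of the path at B3LYP/def2-SVP//B3LYP-D3(BJ)/def2-SVP in the gas phase that comes to 17.3 kcal/mol. The third entry is a reaction energy in electronic energy between the minima at the two ends of the path at M06-2X/def2-TZVP//B3LYP-D3(BJ)/def2-SVP in the gas phase that comes to 12.1 kcal/mol. The fourth is a reaction energy in electronic energy between the minima at the two ends of the path at ωB97M-V/def2-TZVP//B3LYP-D3(BJ)/def2-SVP in the gas phase that comes to 12.1 kcal/mol.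

Now back to the barrier, and the shifts in the same order. To begin, set against B3LYP-D3(BJ)/def2-SVP, B3LYP/def2-SVP//B3LYP-D3(BJ)/def2-SVP moves the barrier, counted from the minimum at the reactant end of the path, by 0.4 kcal/mol, which counts as about the same, both in electronic energy in the gas phase. Then, set against B3LYP-D3(BJ)/def2-SVP, M06-2X/def2-TZVP//B3LYP-D3(BJ)/def2-SVP raises the barrier, counted from the minimum at the reactant end of the path, by 1.8 kcal/mol, both in electronic energy in the gas phase. Finally, set against B3LYP-D3(BJ)/def2-SVP, ωB97M-V/def2-TZVP//B3LYP-D3(BJ)/def2-SVP moves the barrier, counted from the minimum at the reactant end of the path, by 0.9 kcal/mol, which counts as about the same, both in electronic energy in the gas phase.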